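`CC(C)/[CH:5]=[S+:6]/[O-:4].Fc1c(F)c(F)c([C:8]#[CH:9])c(F)c1F>>CC(C)[C@H:5]1[S:6][O:4][CH:9]=[C:8]1c1c(F)c(F)c(F)c(F)c1F`

`CC(C)/[CH:5]=[S+:6]/[O-:4].c1ccc([C:8]#[CH:9])nc1>>CC(C)[C@H:5]1[S:6][O:4][CH:9]=[C:8]1c1ccccn1`

Each of the two reactions drawn here, read from left to right, is a 1,3-dipolar cycloaddition of a sulfine (a thiocarbonyl oxide) to an alkyne.

The same sulfine goes into the pentafluorophenyl member and the 2-pyridyl member, and the same reacting atoms are at work in both. In the sulfine, C5 carries an isopropyl group and one hydrogen and is double-bonded to S6. S6 in turn carries O4, and the drawing puts a plus charge on S6 and a minus charge on O4. The partner in each case is a terminal alkyne: C8 is triple-bonded to C9, and C9 carries the hydrogen.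

Two new bonds form, C5-C8 and O4-C9, and the drawing shows no bond breaking. C5-S6 drops to a single bond, and C8-C9 drops to a double bond.

The one group that changes sits directly on C8, an atom that gains a bond. In the pentafluorophenyl member it is a benzene ring with fluorine on all five free ring carbons. In the 2-pyridyl member it is a pyridine ring, joined to C8 through the ring carbon next to the nitrogen.

Each product is a five-membered ring of C5, S6, O4, C9 and C8, drawn without charges. C8 and C9 are the double-bonded pair in the ring, C9 keeps its hydrogen, and the isopropyl group stays on C5, now a stereocentre.

Every barrier below is an electronic energy at B3LYP-D3(BJ)/def2-SVP; for either member a barrier is the height above the separated molecules; one set of geometries, from the gas phase, serves both media; at 1.0 kcal/mol or less a gap counts as too close to call.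

The pentafluorophenyl member comes to a barrier of 7.5 kcal/mol in the gas phase, the 2-pyridyl member to one of 7.7 kcal/mol; with 0.2 kcal/mol between the two, the barriers are too close to call.

In a conductor-like polarizable continuum model of acetonitrile the barrier is 10.7 kcal/mol for the pentafluorophenyl member and 11.8 kcal/mol for the 2-pyridyl member: the two lie 1.1 kcal/mol apart, and the pentafluorophenyl member has the lower barrier.

From the gas phase to the conductor-like model of acetonitrile the pentafluorophenyl member's barrier moves by +3.2 kcal/mol and the 2-pyridyl member's by +4.1 kcal/mol: the gap (the 2-pyridyl member's barrier less the pentafluorophenyl member's) goes from +0.2 kcal/mol to +1.1 kcal/mol and so moves by 0.9 kcal/mol.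

With 562 pairs of 457 reactions of this class counted, 3.0 kcal/mol is the median size of a barrier's move and 0.4 kcal/mol that of a gap's; eight of ten gaps move by 1.0 kcal/mol or less; 276 of the pairs have a gap that is called in the gas phase: in the conductor-like model of acetonitrile the order is kept in 221 of these, turned round in 1 and too close to call in 54; the count takes in this pair too.

When a further pair of the class is taken up, take the gap in the gas phase as the estimate of the gap in the conductor-like model of acetonitrile, usually to within 1.0 kcal/mol; a barrier by itself moves by 3.0 kcal/mol in the median, at least twice as far as a gap (0.4 kcal/mol); none of these numbers says how accurate the continuum model is.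

The gap of this pair moves by 0.9 kcal/mol, which lies within the 1.0 kcal/mol that covers eight cases of ten; in the gas phase the two are too close to call; in the conductor-like model of acetonitrile the pentafluorophenyl member has the lower barrier.

How often such an estimate holds was counted on some computed cases of the class; for further cases it may hold less often.

Oxidised sulfur needs a larger basis than def2-SVP. Outside that comparison, on the same geometries, the more reliable ωB97M-V/def2-TZVP gives gas-phase barriers of 19.7 kcal/mol for the pentafluorophenyl member and 19.4 kcal/mol for the 2-pyridyl member.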